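Start with the groups at the reacting atoms, as drawn: `O=[C:6]1[CH:8]=[C:4](c2ccccc2)[C@H:5]1c1ccoc1>>O=[C:6]=[CH:8]/[C:4](c1ccccc1)=[CH:5]/c1ccoc1`. C4 carries a phenyl ring, C6 carries the carbonyl oxygen, and C8 carries one hydrogen. C5 carries one hydrogen and a furan ring, attached through a furan carbon that has no bond to the furan oxygen. The step drawn here, read from left to right, is an electrocyclic ring opening of a cyclobutenone to a vinylketene.

Left side: a four-membered ring of carbon atoms, holding a ketone and one ring double bond. Connectivity, for later me: C6 is bonded to C8 and to C5, C4 is bonded to C8 and to C5, and the ring double bond is C8-C4. C5 is the one stereocentre on this side.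

Right side: an open chain with a ketene at one end and a furan-bearing alkene at the other. C6 has two neighbours here, the oxygen and C8, each joined to it by a double bond. C5 has three neighbours, namely C4, its hydrogen and the furan carbon, and it is a stereocentre no longer. The new alkene has its own drawn geometry: C8 and the furan ring lie trans across C4-C5.

Now the bond changes. C6-C5 breaks, and that is the one bond lost outright. C6-C8 rises to a double bond. C4-C5 rises to a double bond. C8-C4 drops to a single bond.

All energies are electronic energies in the gas phase; reaction energies are differences between the reactant and the product, each at its lowest located minimum; both levels are run on one set of geometries, from B3LYP-D3(BJ)/def2-SVP. For this step the calculation gives a reaction energy of -2.3 kcal/mol at B3LYP-D3(BJ)/def2-SVP and of -4.4 kcal/mol at B3LYP-D3(BJ)/def2-TZVP; the shift is -2.1 kcal/mol. For this class (919 counted steps), the shift has its median at -1.8 kcal/mol; -2.9 kcal/mol to -0.7 kcal/mol holds eight of ten; among those counted, this step lies inside that span. For a further step in this class, its reaction energy at B3LYP-D3(BJ)/def2-SVP less 1.8 kcal/mol stands for the one at B3LYP-D3(BJ)/def2-TZVP; 1.1 kcal/mol is the margin, that span's farthest reach from its median; what the margin covers is the shift's spread among the counted steps, not the error of either level. Applied to this step, the rule turns -2.3 kcal/mol into -4.1 kcal/mol (less 1.8 kcal/mol); at B3LYP-D3(BJ)/def2-TZVP the calculation gives -4.4 kcal/mol; the difference, 0.3 kcal/mol, is inside the margin.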